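The forecaster thought at once of a retro-ene fragmentation, with the reacting atoms closed into a ring. It reasoned by analogy with the loss of carbon dioxide from a butenoic acid, with an amidine standing where the acid group would be.

What do the drawn structures say? The reactant is `[H]/N=[C:2](\[NH2:9])[CH2:1][CH:3]=[CH2:4]`, and the products are propene, `[CH3:4][CH:3]=[CH2:1]`, and the carbodiimide `N=[C:2]=[NH:9]`. Between reactant and products, N9-H9 breaks, C4-H9 forms and C1-C2 breaks. In the drawings C2-N9 rises to a double bond, C1-C3 rises to a double bond, and C3-C4 drops to a single bond.

How high did the forecaster expect the barrier to be? The forecaster reasoned that the carbodiimide would be a much poorer cumulene to form than carbon dioxide, and that the stabilisation of the amidine would have to be given up. It reasoned further that the amino group should hand over its hydrogen less readily than an acid hydroxyl group would. The forecaster concluded that the barrier should lie above those of the related acid fragmentations.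

What did it expect of the transition state? The forecaster pictured a saddle point close to the products in character. The forecaster expected C1-C2 to be strongly stretched beyond a normal single bond. The forecaster expected the hydrogen to sit closer to carbon than to nitrogen, so that C4-H9 should be fairly short. Both changes were thought to be far gone, and the forecaster judged the transition state to be late.

The energies are electronic energies at B3LYP-D3/TZVP in the gas phase, each side as the set optimised it, each molecule on its own: the energies and the saddle point come from the RGD1 data set, which assigned the saddle point to this reaction with a trained classifier and reports no path followed from it at a DFT level. Ours are the bond orders (Wiberg, IAO basis) and the IAO charges, at B3LYP-D3(BJ)/def2-SVP on the set's geometries.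

Where does the hydrogen sit? The reacting atoms form a ring of six atoms at the saddle point, and the optimised structure has C4-H9 at 1.23 Å at the transition state and N9-H9 at 1.56 Å. On the new bond to carbon: the forecast of 1.32 Å for C4-H9 is 0.09 Å longer than the calculated value and counts as a hit.

How long is the breaking carbon-carbon bond? The same geometry shows C1-C2 at 1.91 Å. The forecast of 2.15 Å for C1-C2 is 0.24 Å longer than the calculated value.

What do the bond orders say of the three bonds? In the calculation, C4-H9 stands at 65% of its change in bond order, and N9-H9 stands at 70% of its change in bond order. For the carbon-carbon bond, C1-C2 stands at 47% of its change in bond order. The comparison of the two breaking bonds is that the bond order of C1-C2 at the transition state, 0.51, is larger than that of N9-H9, 0.27. The ring's other bonds appear as C2-N9 with a bond order of 1.58 at the transition state, C1-C3 with a bond order of 1.43 and C3-C4 with a bond order of 1.28.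

How far has the whole set come? On average the three forming and breaking bonds stand at 60% of their change in bond order. As to the character of the saddle point, the blind forecast that the transition state would be late holds: this is a late transition state.

What of the energies on either side? The computed balance of the step is a reaction energy that comes to 17.2 kcal/mol. The way back has a reverse barrier of 41.6 kcal/mol above the separate products.

How high is the climb itself? The calculation finds a barrier above the reactant that comes to 58.8 kcal/mol. Set against this number, the blind forecast of 53.0 kcal/mol for the barrier lies 5.8 kcal/mol under the calculated value.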